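A methyl group, a nitro group and a trifluoromethyl group stand on or next to the reacting atoms of the step `C[C:7]1=[CH:8]C[CH:9]=[CH:2]1.O=[N+]([O-])[C:5]#[C:4]C(F)(F)F>>C[C:7]1=[CH:2][C@@H:9]2C[C@H:8]1[C:4](C(F)(F)F)=[C:5]2[N+](=O)[O-]`. The step drawn here, read from left to right, is a Diels-Alder reaction with an alkyne as the dienophile. The diene `C[C:7]1=[CH:8]C[CH:9]=[CH:2]1` is a five-membered carbon ring with two double bonds, C8-C7 and C2-C9, and a ring methylene between its reacting ends, C8 and C9. The methyl group sits on C7, the ring neighbour of C8, whereas C9 and its neighbour C2 each bear a hydrogen. The dienophile `O=[N+]([O-])[C:5]#[C:4]C(F)(F)F` has a triple bond, C4-C5, with the trifluoromethyl group on C4 and the nitro group on C5; the nitrogen of that group carries a formal positive charge and one of its oxygens a formal negative charge. The product `C[C:7]1=[CH:2][C@@H:9]2C[C@H:8]1[C:4](C(F)(F)F)=[C:5]2[N+](=O)[O-]` is a single bicyclic molecule. Two bonds form: C8-C4 joins the end next to the methyl-bearing carbon to the carbon with the trifluoromethyl group, and C9-C5 joins the other end of the diene to the carbon with the nitro group. No pair of atoms loses its bond entirely. C8-C7 and C2-C9 each drop to a single bond, C7-C2 rises to a double bond, and C4-C5 is a double bond in the product. The product's six-membered ring is spanned by the methylene, which bridges C8 and C9, and these two atoms are drawn as stereocentres. Energies, geometries and harmonic frequencies alike come from B3LYP-D3(BJ)/def2-SVP, gas phase; the class is one in which two molecules become one; for both reaction energies the reactant side's energy is taken off the product side's: a difference between the separate, relaxed molecules of the two sides; each species counts as an ideal gas at 1 atm, 298.15 K. This step's reaction energy is -60.1 kcal/mol in electronic energy and -40.8 kcal/mol in free energy: a correction of +19.3 kcal/mol. +15.8 kcal/mol is the entropy term by itself: two freely moving molecules have become one, which trades translation and rotation for vibration; beside the entropy term stands +3.5 kcal/mol of zero-point energy and thermal enthalpy. Class aside, over 22,021 computed steps in which two molecules become one, none larger than 28 non-hydrogen atoms, the middle one of the corrections is +18.1 kcal/mol; four in five stay between +16.1 kcal/mol and +19.7 kcal/mol; so a step of no known class is estimated by its electronic reaction energy plus 18.1 kcal/mol, with 2.0 kcal/mol as the margin. That count is mostly of cycloadditions, though, and a whole class of any kind can lie outside its margin, often at about 15 kcal/mol. Among 121 counted steps of this class the median correction is +16.6 kcal/mol; +15.6 kcal/mol to +19.0 kcal/mol holds four in five; this step's own correction lies over that range. On a further step of the class the estimate of the reaction energy in free energy is its electronic reaction energy plus 16.6 kcal/mol, give or take 2.4 kcal/mol, as far as that range reaches from the median; the margins told here describe the correction's spread, not the reaction energy's accuracy. Here the rule by the count of molecules yields -42.0 kcal/mol and the calculation -40.8 kcal/mol: a gap of 1.2 kcal/mol, inside that rule's margin of 2.0 kcal/mol. The class's rule on this step: -60.1 kcal/mol plus 16.6 kcal/mol gives -43.5 kcal/mol, 2.7 kcal/mol from the computed -40.8 kcal/mol, outside the class's margin of 2.4 kcal/mol; on this step the rule by the count of molecules is the closer of the two.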